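`N#CC[N:4]=[N+:8]=[N-:2].COc1ccc(C[C:7]#[CH:6])cc1>>COc1ccc(C[c:7]2[n:2][n:8][n:4](CC#N)[cH:6]2)cc1`

`N#CC[N:4]=[N+:8]=[N-:2].CCOC(=O)C[C:7]#[CH:6]>>CCOC(=O)C[c:7]1[n:2][n:8][n:4](CC#N)[cH:6]1`

The pair shown is made of two reactions of a single class: from left to right as drawn, a 1,3-dipolar cycloaddition of an azide to an alkyne each time.

The single change between the two structures is one group: a 4-methoxyphenyl group in the 4-methoxyphenyl member, drawn first, and an ethoxycarbonyl group in the ethoxycarbonyl member, drawn second. Note to self on the left-hand sides: each holds two molecules. One is the same azide in both reactions, the chain N4, N8, N2, with a cyanomethyl group on N4 and N2 at the terminal position. The other is an alkyne whose terminal carbon C6 bears a hydrogen and is triple-bonded to C7, and C7 bears a methylene carrying the varied group. Each right-hand side holds one molecule, built around a five-membered ring of three nitrogens and two carbons. Going round that ring: C7, N2, N8, N4, C6, then back to C7. New on the right-hand side of both reactions are N4-C6 and N2-C7, so two bonds form. No bond between labelled atoms is gone. The varied group stands on none of these atoms and on no neighbour of the azide chain. On the left-hand side the methylene joins it to alkyne carbon C7, and on the right-hand side that methylene joins it to ring carbon C7. In the 4-methoxyphenyl member a benzene ring carbon is bonded to the methylene, and in the ethoxycarbonyl member the carbonyl carbon is.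

Reaction energies are ranked with their signs, the more negative being the lower, and not ranked at 1.0 kcal/mol or less apart; the same structures, optimised at B3LYP-D3(BJ)/def2-SVP, are used for both kinds of energy, and the harmonic frequencies come from that level; the reaction energies compared come from the single level B3LYP-D3(BJ)/def2-SVP, for the gas phase; for both members the reaction energy is taken between the separate, relaxed molecules of the two sides, right-hand side less left-hand side; in the zero-point-corrected energy each molecule's electronic energy is raised by the zero-point energy of its harmonic vibrations.

For the reaction energy in electronic energy the calculation returns -75.7 kcal/mol for the 4-methoxyphenyl member and -77.5 kcal/mol for the ethoxycarbonyl member; the difference comes to 1.8 kcal/mol, and the lower value belongs to the ethoxycarbonyl member.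

The 4-methoxyphenyl member's reaction energy in the zero-point-corrected energy amounts to -70.8 kcal/mol, the ethoxycarbonyl member's to -72.5 kcal/mol, so that the ethoxycarbonyl member lies 1.7 kcal/mol lower.

The difference, the ethoxycarbonyl member's reaction energy less the 4-methoxyphenyl member's, is itself a reaction energy: that of a formal exchange, the ethoxycarbonyl member's reaction run forwards and the 4-methoxyphenyl member's run backwards.

The step from electronic energy to the zero-point-corrected energy changes the reaction energy of the 4-methoxyphenyl member by +4.9 kcal/mol and that of the ethoxycarbonyl member by +5.0 kcal/mol; the difference reads -1.8 kcal/mol in electronic energy and -1.7 kcal/mol in the zero-point-corrected energy and so changes by 0.1 kcal/mol.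

Within the class (420 counted pairs from 327 reactions), a reaction energy shifts by 5.0 kcal/mol in the median, a difference by 0.1 kcal/mol (sizes only); eight in ten differences change by 0.3 kcal/mol at most; for the 264 pairs that can be ranked in electronic energy, the ranking in the zero-point-corrected energy is the same in 255, reversed in none and too close to call in 9; this pair is part of that count.

For a pair of the class that was not counted, estimate the difference in the zero-point-corrected energy by the one in electronic energy; eight times out of ten the two lie within 0.3 kcal/mol; the lower member stays the lower in 255 of 264 pairs that can be ranked; one reaction energy alone shifts by 5.0 kcal/mol in the median, at least double the 0.1 kcal/mol of a difference; agreement between the two settings is counted; the accuracy of the harmonic treatment is a separate matter.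

This pair: a change of 0.1 kcal/mol in the difference, within the 0.3 kcal/mol that covers eight pairs in ten; the ranking is the same both times: the ethoxycarbonyl member lies lower in electronic energy and in the zero-point-corrected energy.

How often such an estimate holds was counted on some computed cases of the class; for further cases it may hold less often.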